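The forecaster thought of the ends of the two molecules before anything else, a terminal nitrogen on one and a terminal carbon on the other.

The step as drawn is `N#CC[N:8]=[N+:2]=[N-:4].Fc1ccccc1C[C:3]#[CH:7]>>N#CC[n:8]1[n:2][n:4][cH:7][c:3]1Cc1ccccc1F`. As drawn, from left to right, this step is a 1,3-dipolar cycloaddition of an azide to an alkyne.

Partner A is `N#CC[N:8]=[N+:2]=[N-:4]`, which bears N2, N4 and N8, and partner B is `[CH:7]#[C:3]Cc1ccccc1F`, which bears C3 and C7. N8, N2 and N4 form a chain of three nitrogens, with the cyanomethyl group on N8 and N4 at the free end. C3 and C7 are joined by the triple bond. C7 bears a hydrogen, and C3 carries the fluorobenzyl group through its methylene. Two bonds form, N8-C3 and N4-C7, and the product has a five-membered ring of N8, N2, N4, C7 and C3.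

How high should the climb be? The forecaster reasoned that neither partner was strongly polarized toward the other. That should keep the orbital gap large. The barrier should then lie in the range normal for uncatalyzed couplings of this kind. The forecaster judged that the electron-poor azide would reduce it somewhat.

What should the two new bonds look like at the saddle point? The forecaster expected N4-C7 to be the shorter one, with a free terminal carbon meeting the more reactive terminal nitrogen. It reasoned that N8-C3 should stay longer, because the fluorobenzyl group stood next to C3 and the cyanomethyl group deactivated N8.

How far along should the saddle point be? Both distances should stay well above covalent length, with the ring still open. The forecaster judged the transition state to be central.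

What does the climb cost? Energies are given in electronic energy at ωB97M-V/def2-TZVP//B3LYP-D3(BJ)/def2-SVP in the gas phase and a barrier is counted from the complex of the two partners, unless something else is named. The calculation arrives at a barrier that comes to 22.5 kcal/mol above the complex of the two partners, in electronic energy at ωB97M-V/def2-TZVP//B3LYP-D3(BJ)/def2-SVP in the gas phase. The blind forecast of 25.0 kcal/mol for the barrier in electronic energy above the complex of the two partners at ωB97M-V/def2-TZVP//B3LYP-D3(BJ)/def2-SVP in the gas phase was 2.5 kcal/mol too high.

Where does the path end? The step as a whole comes with a reaction energy that comes to -69.4 kcal/mol between the minima at the two ends of the path, in electronic energy at ωB97M-V/def2-TZVP//B3LYP-D3(BJ)/def2-SVP in the gas phase.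

Where do the two new bonds stand at the saddle point? The optimised structure has an N8-C3 distance of 2.26 Å at the transition state. The forecast of 2.30 Å for N8-C3 was 0.04 Å too long, which counts as a hit. The second new bond comes out with an N4-C7 distance of 2.11 Å. The forecast of 2.15 Å for N4-C7 was 0.04 Å too long, which counts as a hit. In the finished ring the computed path ends with an N8-C3 distance of 1.37 Å at the product end of the path and an N4-C7 distance of 1.36 Å.

Which pair of frontier orbitals stands closer, and where does the charge go? The gap from the HOMO of partner B to the LUMO of partner A at B3LYP-D3(BJ)/def2-SVP, 5.3 eV, is smaller than the gap from the HOMO of partner A to the LUMO of partner B at B3LYP-D3(BJ)/def2-SVP, 7.3 eV. Charges are IAO charges and bond orders are Wiberg bond orders in the IAO basis, at B3LYP-D3(BJ)/def2-SVP. Partner B has given up 0.07 e of charge at the transition state, and partner A has taken up 0.07 e of charge at the transition state.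

How far have the bonds come? The saddle point carries an N8-C3 bond order of 0.24 at the transition state and an N4-C7 bond order of 0.33. Inside the partners the same structure has an N2-N4 bond order of 2.11 and a C3-C7 bond order of 2.53. N8-C3 stands at 19% of its change in bond order, and N4-C7 stands at 25% of its change in bond order. The two forming bonds have made 22% of their change in bond order on average, with a synchronicity of 0.88 at the transition state. Along the path the bonds change in one stage. The blind forecast that the transition state would be central does not hold: this is an early transition state.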